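What happens when these two molecules meet with nothing else present, how high is the climb, and what does the saddle point look like?

The forecaster's first thought on seeing `FC(F)[CH2:5][OH:9].C[C:8](CC(F)(F)F)=[O:7]>>FC(F)[CH:5]=[O:9].C[C@H:8](CC(F)(F)F)[OH:7]` was that H9 should move as a proton from O9 to O7, while H5 should move as a hydride from C5 to C8. The forecaster reasoned that no metal, acid or base was there to help. It argued that both hydrogens would then have to sit roughly midway between their partners at once, and it thought this arrangement costly. A high barrier should follow in the gas phase. The forecaster reasoned that the difluoromethyl group on C5 would make H5 less willing to leave. It thought that the trifluoromethyl group one carbon away from C8 would make the carbonyl a better hydride acceptor and would offset part of that effect. The forecaster judged that the transition state would be central, with both hydrogens near their midpoints. The forecaster pictured H9 as almost shared between the two oxygens. It expected the passage of H5 between the two carbons to be more spread out.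

Now let us go through the calculation patiently, beginning with the structures themselves. The step drawn here, read from left to right, is an uncatalysed transfer of two hydrogens from an alcohol to a carbonyl group. Partner A is `[OH:9][CH2:5]C(F)F`, which bears C5, H9, H5 and O9, and partner B is `C[C:8](=[O:7])CC(F)(F)F`, which bears O7 and C8. In the drawing, H5 leaves C5 and a new bond forms to C8, H9 leaves O9 and a new bond forms to O7, C5-O9 rises to a double bond and C8-O7 drops to a single bond.

Begin at the carbonyl carbon, where H5 arrives. The optimised saddle point has H5-C8 measuring 1.37 Å at the transition state. The forecast of 1.38 Å for H5-C8 was 0.01 Å too long, which counts as a hit. Now cross to the carbonyl oxygen, the destination of H9. Here the structure shows H9-O7 measuring 1.13 Å. The forecast of 1.20 Å for H9-O7 was 0.07 Å too long, which counts as a hit. The two bonds being given up belong to the other partner, and they start from H5-C5 measuring 1.11 Å at the reactant end of the path and O9-H9 measuring 0.98 Å. At the saddle point, the same two bonds stand at H5-C5 measuring 1.32 Å at the transition state and O9-H9 measuring 1.26 Å.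

Lengths alone are hard to compare between different kinds of atom pair, so it helps to turn to electron counts. By bond order is meant the Wiberg bond order in the IAO basis, by charge the IAO charge, at B3LYP-D3(BJ)/def2-SVP. On the carbon side, the saddle point carries H5-C8 with a bond order of 0.43 at the transition state and H5-C5 with a bond order of 0.48. On the oxygen side, it carries H9-O7 with a bond order of 0.50 and O9-H9 with a bond order of 0.37. The four forming and breaking bonds have made 52% of their change in bond order on average, and the structure has a synchronicity of 0.94 at the transition state. On the look of the saddle point, the blind forecast that the transition state would be central holds: the saddle point is central. The path runs in one stage, and along the path H9-O7 and H5-C8 change together.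

You can also follow the atoms one at a time. The carbonyl carbon appears as C8 with a charge of 0.40 e at the reactant end of the path and then as C8 with a charge of 0.29 e at the transition state. Its oxygen appears as O7 with a charge of -0.37 e at the reactant end of the path and then as O7 with a charge of -0.47 e at the transition state. On the alcohol, the carbon that gives up H5 appears as C5 with a charge of -0.06 e at the reactant end of the path and then as C5 with a charge of 0.10 e at the transition state.

Next comes the question of cost, and the frontier orbitals are a good place to start. The gap from the HOMO of partner A to the LUMO of partner B at B3LYP-D3(BJ)/def2-SVP, 6.9 eV, is smaller than the gap from the HOMO of partner B to the LUMO of partner A at B3LYP-D3(BJ)/def2-SVP, 8.8 eV. Unless something else is named, barriers are counted from the complex of the two partners and given in electronic energy, in the gas phase, at ωB97M-V/def2-TZVP//B3LYP-D3(BJ)/def2-SVP. Bending each molecule into its saddle-point shape has a price. The electronic distortion energy of partner A at B3LYP-D3(BJ)/def2-SVP in the gas phase, 56.9 kcal/mol, is larger than that of partner B, 17.4 kcal/mol. Set against that price is an electronic interaction energy of -51.1 kcal/mol between the two distorted partners at the transition state at B3LYP-D3(BJ)/def2-SVP in the gas phase. For the overall step, the calculation arrives at a reaction energy of 12.3 kcal/mol between the minima at the two ends of the path, in electronic energy at ωB97M-V/def2-TZVP//B3LYP-D3(BJ)/def2-SVP in the gas phase. The surrounding medium is the next thing to try. Going from the gas phase to the SMD (solvation model based on density) continuum model of toluene at B3LYP-D3(BJ)/def2-SVP, in electronic energy, raises the barrier, counted from the separated molecules, by 1.3 kcal/mol. Going from the gas phase to the SMD (solvation model based on density) continuum model of acetonitrile at B3LYP-D3(BJ)/def2-SVP, in electronic energy, raises the barrier, counted from the separated molecules, by 1.9 kcal/mol.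

Last comes the height itself, which answers your question about the climb. With the saddle point and the minima on both sides kept as optimised at B3LYP-D3(BJ)/def2-SVP, the barrier in electronic energy above the complex of the two partners in the gas phase comes to 35.4 kcal/mol at B3LYP-D3(BJ)/def2-SVP, 33.0 kcal/mol at PBE0-D3(BJ)/def2-SVP, 34.6 kcal/mol at PBE0-D3(BJ)/def2-TZVP, 39.9 kcal/mol at ωB97X-D/def2-TZVP and 41.0 kcal/mol at ωB97M-V/def2-TZVP. The blind forecast of 44.0 kcal/mol for the barrier in electronic energy above the complex of the two partners at ωB97M-V/def2-TZVP//B3LYP-D3(BJ)/def2-SVP in the gas phase was 3.0 kcal/mol too high.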